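`C[S@+:9]([CH2:7][CH:3]=[CH2:4])[CH-:8]c1ccco1`

Notes to self on this sulfur step. On the left, S9 carries the formal positive charge and holds three carbons: a methyl group, the methylene carbon C7, and C8. On one side of S9 sits the allyl unit: C7 is bonded to C3, and C3 is double-bonded to the terminal methylene C4. On the other side sits C8, which carries the formal negative charge, one hydrogen and a furan ring, attached through the ring carbon next to the ring oxygen. That ring has five atoms, one of them oxygen, and it stays the same on both sides of the drawing. The whole reaction as drawn: `C[S@+:9]([CH2:7][CH:3]=[CH2:4])[CH-:8]c1ccco1>>C[S:9][C@@H:8](c1ccco1)[CH2:4][CH:3]=[CH2:7]`

Now compare the two sides atom by atom. C4-C8 is the new bond, and C7-S9 breaks. C3-C7 rises to a double bond, and C4-C3 drops to a single bond. So the allyl unit swaps the end by which it is attached: C7 on the left, C4 on the right. On the right, S9 is neutral and holds the methyl group and C8, while C8 holds its hydrogen, the furan ring, S9 and C4. The drawing fixes the configuration at S9 on the left and at C8 on the right.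

As drawn, from left to right, this step is a [2,3]-sigmatropic rearrangement of an allylic sulfonium or ammonium ylide.

Conventions for these notes: by bond order is meant the Wiberg bond order in the IAO basis, by charge the IAO charge. Likewise, barriers are counted from the minimum at the reactant end of the path; unless something else is named they are given in electronic energy, in the gas phase, at B3LYP-D3(BJ)/def2-SVP.

Do C4-C8 and C7-S9 change together, or one after the other? Along the path C7-S9 changes before C4-C8. The atoms to watch are C4 and C8 for the new bond, C7 and S9 for the one that breaks. At 1% of the stretch of the path in which the bonds change the electronic energy at B3LYP-D3(BJ)/def2-SVP in the gas phase is 1.0 kcal/mol above the minimum at the reactant end of the path, with C4-C8 at 3.21 Å (bond order 0.05), C7-S9 at 2.01 Å (0.65).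

Where does the transition state lie? The transition state lies at 37% of the stretch of the path in which the bonds change. Which of the two bonds has come further there? At the transition state, C7-S9 is further along than C4-C8. And how far have the bond changes come at that point? Judged by how far the bond changes have come at the transition state, 34% on average (under 40% early, over 60% late), the transition state is early; the per cent of the stretch says where it lies on the way, which is another measure.

How high is the climb to it? The calculation gives a barrier in electronic energy above the minimum at the reactant end of the path at B3LYP-D3(BJ)/def2-SVP in the gas phase that comes to 3.7 kcal/mol. Beside that stands a barrier in electronic energy above the minimum at the reactant end of the path at ωB97M-V/def2-TZVP//B3LYP-D3(BJ)/def2-SVP in the gas phase that comes to 12.5 kcal/mol.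

For C7-S9 and C4-C8 at the saddle point, at 37% of the stretch of the path in which the bonds change the electronic energy at B3LYP-D3(BJ)/def2-SVP in the gas phase is 3.7 kcal/mol above the minimum at the reactant end of the path, with C4-C8 at 2.79 Å (bond order 0.18), C7-S9 at 2.40 Å (0.35). At 37% of that stretch the path is not yet at its end: the energy there lies 48.9 kcal/mol above the minimum at the product end of the path. Overall the step has a reaction energy of -45.2 kcal/mol in electronic energy between the minima at the two ends of the path at B3LYP-D3(BJ)/def2-SVP in the gas phase.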